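Two bonds have to be made in `C1CC12[CH:8]=[CH:5][CH:3]=[CH:1]2.FC[CH:2]=[O:6]>>FC[C@@H:2]1[C@H:8]2C3(CC3)[C@H:1]([CH:3]=[CH:5]2)[O:6]1`: C8-C2 and C1-O6. Nothing has to be broken outright. C8 and C1 are the two ends of the diene `[CH:5]1=[CH:8]C2([CH:1]=[CH:3]1)CC2`, each bonded to the ring carbon that also belongs to the three-membered ring. C2 and O6 are the carbon and the oxygen of the aldehyde group in `[O:6]=[CH:2]CF`, and C2 carries the fluoromethyl group. In the same step C2-O6 drops to a single bond, C8-C5 and C3-C1 drop to single bonds, and C5-C3 rises to a double bond.

As drawn, from left to right, this step is a hetero-Diels-Alder reaction of a diene with a heterodienophile.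

The saddle point of this step and the minima on both sides were optimised at B3LYP-D3(BJ)/def2-SVP in gas phase. Every other level here is a single point on that set of geometries. At the saddle point the reacting atoms form a ring of six atoms, and the transition state is endo. Two questions stay open. How high does the barrier come at each level? And how far apart do the reaction energies stand?

Unless the sentence names something else, read every energy as electronic energy at B3LYP-D3(BJ)/def2-SVP in the gas phase and every barrier as measured from the separated molecules.

What does each single point do to the barrier of the geometry's own level? Begin with the two that share a basis set. For the first, from B3LYP-D3(BJ)/def2-SVP to B3LYP/6-31G(d)//B3LYP-D3(BJ)/def2-SVP the barrier, counted from the separated molecules, rises by 6.6 kcal/mol; both barriers are in electronic energy in the gas phase. For the second, from B3LYP-D3(BJ)/def2-SVP to M06-2X/6-31G(d)//B3LYP-D3(BJ)/def2-SVP the barrier, counted from the separated molecules, rises by 1.1 kcal/mol; both barriers are in electronic energy in the gas phase.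

Three single points remain, all with one functional and each with a basis set of its own. In the first of these, from B3LYP-D3(BJ)/def2-SVP to ωB97X-D/6-311+G(d,p)//B3LYP-D3(BJ)/def2-SVP the barrier, counted from the separated molecules, rises by 4.6 kcal/mol; both barriers are in electronic energy in the gas phase. In the second, from B3LYP-D3(BJ)/def2-SVP to ωB97X-D/def2-SVP//B3LYP-D3(BJ)/def2-SVP the barrier, counted from the separated molecules, rises by 2.2 kcal/mol; both barriers are in electronic energy in the gas phase. In the third, from B3LYP-D3(BJ)/def2-SVP to ωB97X-D/def2-TZVP//B3LYP-D3(BJ)/def2-SVP the barrier, counted from the separated molecules, rises by 6.2 kcal/mol; both barriers are in electronic energy in the gas phase.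

With the shifts told, the barriers themselves come next. Taking the levels in the same order, on the geometries optimised at B3LYP-D3(BJ)/def2-SVP, the saddle point's and those of the minima on both sides, the barrier in electronic energy above the separated molecules in the gas phase comes to 14.6 kcal/mol at B3LYP-D3(BJ)/def2-SVP, 21.2 kcal/mol at B3LYP/6-31G(d), 15.7 kcal/mol at M06-2X/6-31G(d), 19.2 kcal/mol at ωB97X-D/6-311+G(d,p), 16.8 kcal/mol at ωB97X-D/def2-SVP and 20.8 kcal/mol at ωB97X-D/def2-TZVP.

That leaves the second question, the energy of the whole step from the two molecules on the left to the one on the right. The geometry's own level yields a reaction energy that comes to -9.0 kcal/mol between the separate, relaxed molecules of the two sides, in electronic energy at B3LYP-D3(BJ)/def2-SVP in the gas phase. The same order of single points begins with a reaction energy that comes to -2.1 kcal/mol between the separate, relaxed molecules of the two sides, in electronic energy at B3LYP/6-31G(d)//B3LYP-D3(BJ)/def2-SVP in the gas phase. Next stands a reaction energy that comes to -14.8 kcal/mol between the separate, relaxed molecules of the two sides, in electronic energy at M06-2X/6-31G(d)//B3LYP-D3(BJ)/def2-SVP in the gas phase. The third single point brings a reaction energy that comes to -9.1 kcal/mol between the separate, relaxed molecules of the two sides, in electronic energy at ωB97X-D/6-311+G(d,p)//B3LYP-D3(BJ)/def2-SVP in the gas phase. Then comes a reaction energy that comes to -14.2 kcal/mol between the separate, relaxed molecules of the two sides, in electronic energy at ωB97X-D/def2-SVP//B3LYP-D3(BJ)/def2-SVP in the gas phase. The remaining single point brings a reaction energy that comes to -7.9 kcal/mol between the separate, relaxed molecules of the two sides, in electronic energy at ωB97X-D/def2-TZVP//B3LYP-D3(BJ)/def2-SVP in the gas phase.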